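Start with what sits where on the two partners. In the dipole `C/[N+:9]([CH2-:6])=[CH:8]/C#N`, N9 carries the formal positive charge and a methyl group, C6 is a methylene end with the formal negative charge, and C8 holds one hydrogen and a cyano group. The imine `N#CC[N:3]=[CH2:4]` has a methylene end at C4, with hydrogens alone on it, and N3 carries a cyanomethyl group, so a second cyano group sits one carbon away from the reacting nitrogen. C8 is the only reacting carbon with a substituent other than hydrogen. Neither cyano group takes part in the bonds that form. Drawn in full, the step is `C/[N+:9]([CH2-:6])=[CH:8]/C#N.N#CC[N:3]=[CH2:4]>>C[N:9]1[CH2:6][CH2:4][N:3](CC#N)[C@@H:8]1C#N`.

As drawn, from left to right, this step is a 1,3-dipolar cycloaddition of an azomethine ylide to an imine.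

Two bonds form, C8-N3 and C6-C4, and N3-C4 and C8-N9 each drop to a single bond. The methylene end C6 joins the methylene end C4, and the cyano-bearing carbon C8 joins the nitrogen N3. The product `C[N:9]1[CH2:6][CH2:4][N:3](CC#N)[C@@H:8]1C#N` has a five-membered ring holding two nitrogens. In that ring C8 stands between N9 and N3 with its cyano group still on it, the methyl group stays on N9, and the cyanomethyl group stays on N3. This path goes through the exo transition state.

A chemist planning this reaction needs the height of the climb and the state of the two new bonds at the top. Now the calculation. Energies are given in electronic energy at B3LYP-D3(BJ)/def2-SVP in the gas phase and a barrier is counted from the complex of the two partners, unless something else is named. Bond orders are Wiberg bond orders in the IAO basis.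

Two gaps are the ones to watch, between C8 and N3 and between C6 and C4. 26% of the way along the stretch of the path in which the bonds change, the electronic energy at B3LYP-D3(BJ)/def2-SVP in the gas phase lies 5.8 kcal/mol above the complex of the two partners; C8-N3 measures 2.65 Å (bond order 0.13), C6-C4 measures 2.31 Å (0.24).

Where does the transition state lie? The transition state lies at 39% of the stretch of the path in which the bonds change.

How high does it stand? The climb comes out as a barrier of 7.2 kcal/mol in electronic energy above the complex of the two partners at B3LYP-D3(BJ)/def2-SVP in the gas phase. Beside it stands a barrier of 9.5 kcal/mol in electronic energy above the complex of the two partners at ωB97M-V/def2-TZVP//B3LYP-D3(BJ)/def2-SVP in the gas phase.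

How far have the bond changes come at that transition state? Judged by how far the bond changes have come at the transition state, 33% on average (under 40% early, over 60% late), the transition state is early; the per cent of the stretch says where it lies on the way, which is another measure. The path has a single stage.

On the product side of the transition state, C6 and C8 are the atoms to check again. 74% of the way along the stretch of the path in which the bonds change, the electronic energy at B3LYP-D3(BJ)/def2-SVP in the gas phase lies 9.4 kcal/mol below the complex of the two partners; C8-N3 measures 2.10 Å (bond order 0.58), C6-C4 measures 1.59 Å (0.93).

From the point at 74% of that stretch the energy has 29.4 kcal/mol yet to fall to the minimum at the product end of the path. In the calculation, the step has a reaction energy of -38.8 kcal/mol in electronic energy between the minima at the two ends of the path at B3LYP-D3(BJ)/def2-SVP in the gas phase.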